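`COC(=O)c1ccc([C@@H](C)[CH:2]=[O+:5][BH3-:9])cc1`

A: Start with the atoms as drawn. C2 carries one hydrogen and a double bond to O5. Its other neighbour is a stereocentre with a methyl group and a benzene ring, and that ring bears a methyl ester group at the para position. O5 has the formal positive charge and is bonded to B9, which has the formal negative charge and three hydrogens, one of them H9.

B: Then draw the step. Where does H9 end up?

A: It runs `COC(=O)c1ccc([C@@H](C)[CH:2]=[O+:5][BH3-:9])cc1>>COC(=O)c1ccc([C@@H](C)[CH2:2][O:5][BH2:9])cc1`. On the right, the former H9 sits on C2: the H9-C2 bond forms and the B9-H9 bond breaks. C2-O5 drops to a single bond, and the formal charges on O5 and B9 are gone. The step drawn here, read from left to right, is a hydride shift from boron to carbon in the Lewis adduct of a borane and a carbonyl compound.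

B: Where do the structures behind your energies come from?

A: The saddle point and the minima on both sides were optimised at B3LYP-D3(BJ)/def2-SVP. Every other level is a single point on those geometries.

B: Then let me ask in turn. How high is the barrier at the geometry's own level, and what is the reaction energy there?

A: First the convention: energies are given in electronic energy at B3LYP-D3(BJ)/def2-SVP in the gas phase, unless something else is named, and a barrier is counted from the reactant at its lowest located minimum. For the hydride on its way from B9 to C2, the calculation has a 16.5 kcal/mol barrier in electronic energy above the reactant at its lowest located minimum at B3LYP-D3(BJ)/def2-SVP in the gas phase. For the step from end to end, it has a reaction energy of -38.2 kcal/mol in electronic energy between the separate, relaxed molecules of the two sides at B3LYP-D3(BJ)/def2-SVP in the gas phase.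

B: What does B3LYP/6-31G(d) give on those same structures?

A: On those geometries, the step has a 16.4 kcal/mol barrier in electronic energy above the reactant at its lowest located minimum at B3LYP/6-31G(d)//B3LYP-D3(BJ)/def2-SVP in the gas phase. The two ends of the step stand apart by a reaction energy of -36.2 kcal/mol in electronic energy between the separate, relaxed molecules of the two sides at B3LYP/6-31G(d)//B3LYP-D3(BJ)/def2-SVP in the gas phase. Going from B3LYP-D3(BJ)/def2-SVP to B3LYP/6-31G(d)//B3LYP-D3(BJ)/def2-SVP, in electronic energy in the gas phase, moves the barrier, counted from the reactant at its lowest located minimum, by 0.1 kcal/mol, which counts as about the same.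

B: And the remaining level, M06-2X/def2-TZVP? What are its two energies, and what is its shift?

A: On the same geometries, the step has a 14.8 kcal/mol barrier in electronic energy above the reactant at its lowest located minimum at M06-2X/def2-TZVP//B3LYP-D3(BJ)/def2-SVP in the gas phase. For the two ends of the step, the calculation has a reaction energy of -41.4 kcal/mol in electronic energy between the separate, relaxed molecules of the two sides at M06-2X/def2-TZVP//B3LYP-D3(BJ)/def2-SVP in the gas phase. Going from B3LYP-D3(BJ)/def2-SVP to M06-2X/def2-TZVP//B3LYP-D3(BJ)/def2-SVP, in electronic energy in the gas phase, lowers the barrier, counted from the reactant at its lowest located minimum, by 1.7 kcal/mol.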